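`c1c[c:1]([C:2]#[N:5])co1`

Two bonds are at stake. N5-C1 forms and C2-C1 breaks. Nothing else in the bonding pattern of the molecule has to be redrawn.

The reactant is `c1c[c:1]([C:2]#[N:5])co1`, a furan ring that carries a cyano group on ring carbon C1. The cyano carbon C2 is the atom attached to the ring, and N5 is the outer end of the group. The product is `c1c[c:1]([N+:5]#[C-:2])co1`. Here the same two atoms are still joined to each other, but the group is turned round: N5 is now the atom on the ring and bears a formal positive charge, while C2 is the outer end and bears a formal negative charge. The furan ring itself is drawn the same on both sides.

What shape must the reacting atoms pass through? C1, C2 and N5 are the only atoms involved. C2 and N5 stay bonded throughout, so at the transition state the reacting atoms form a ring of three atoms.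

That leaves three open questions. Does the exchange at C1 happen in a single sweep or in separate episodes? Where on the way does the top of the energy profile lie? How high is it?

Before any of these can be taken up, the terms need fixing. For the bonds, charges are IAO charges and bond orders are Wiberg bond orders in the IAO basis. For the energies, what follows is electronic energy at B3LYP-D3(BJ)/def2-SVP in the gas phase wherever nothing else is named, with each barrier counted from the minimum at the reactant end of the path.

The sweep comes up for inspection now. The calculation finds that along the path the bonds change in one stage.

Next, the molecule on the way up. The things to look at are the distance from N5 to the ring carbon and the state of the old link from C2 to that same carbon. The calculation gives a point where the three-membered arrangement is already visible: at 26% of the stretch of the path in which the bonds change the electronic energy at B3LYP-D3(BJ)/def2-SVP in the gas phase is 62.1 kcal/mol above the minimum at the reactant end of the path, with N5-C1 at 1.88 Å (bond order 0.31), C2-C1 at 1.56 Å (0.83).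

Where is the top? According to the calculation, the transition state lies at 34% of the stretch of the path in which the bonds change. In terms of the bond changes, judged by how far the bond changes have come, the transition state is early.

How high is it? The calculation gives a barrier of 63.1 kcal/mol in electronic energy above the minimum at the reactant end of the path at B3LYP-D3(BJ)/def2-SVP in the gas phase. On the same geometries, the second method gives a barrier of 59.1 kcal/mol in electronic energy above the minimum at the reactant end of the path at ωB97M-V/def2-TZVP//B3LYP-D3(BJ)/def2-SVP in the gas phase.

What remains is the product end of the path. The things to look at there are whether N5 has settled on the ring carbon, how distant C2 stands from it, and what the energy is once the exchange is done. The calculation shows that at 98% of the stretch of the path in which the bonds change the electronic energy at B3LYP-D3(BJ)/def2-SVP in the gas phase is 42.0 kcal/mol above the minimum at the reactant end of the path, with N5-C1 at 1.41 Å (bond order 0.98), C2-C1 at 2.26 Å (0.05).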